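The forecaster in this case worked from a narrow view. It had the structures, the list of bonds that change, the level, the medium and the questions to answer. It had no energy, no length, no bond order and no charge from the calculation. The reaction as drawn is `C[N:2]([CH:9]=O)[CH2:1]C>>C/[N:2]=[CH:1]\C.O=[CH2:9]`.

The reactant `C[CH2:1][N:2](C)[CH:9]=O` is a formamide. On N2 stand a methyl group, the formyl carbon C9 and the ethyl group, attached through its methylene carbon C1. Reading the drawing forward, H1 leaves C1 and arrives on C9. Thus C9-H1 forms, while C1-H1 and N2-C9 break. C1-N2 rises to a double bond. The two fragments are the imine `C/[CH:1]=[N:2]\C` and formaldehyde, `[CH2:9]=O`. The reacting atoms H1, C1, N2 and C9 make up a ring of four atoms at the transition state.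

From these structures the forecaster reasoned toward a cost. It argued that the hydrogen would have to bridge two atoms only one atom apart. The transfer angle at H1 was expected to be acute, with both partial bonds long and poorly aligned. The forecaster also reasoned that the lone pair on N2 would have to be withdrawn from C9 to build the new double bond. The simple products were expected to lie above the amide. The forecaster judged that these costs would fix the barrier. It expected a late transition state because the step would be endothermic and the amide bond would be essentially gone before the products were reached. The forecaster pictured H1 as more than midway across. It assumed that C1-H1 would be stretched beyond its equilibrium length and that C9-H1 would already be the shorter of the two.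

The computed energies now enter, under one convention: the level is ωB97M-V/def2-TZVP//B3LYP-D3(BJ)/def2-SVP in the gas phase and the energies are given in electronic energy, unless something else is named; a barrier is counted from the minimum at the reactant end of the path. Along the reaction coordinate, the path runs in one stage. The two ends of that path are separated by a reaction energy in electronic energy between the minima at the two ends of the path at ωB97M-V/def2-TZVP//B3LYP-D3(BJ)/def2-SVP in the gas phase that comes to 39.7 kcal/mol. Between them the calculation finds a barrier of 87.7 kcal/mol in electronic energy above the minimum at the reactant end of the path at ωB97M-V/def2-TZVP//B3LYP-D3(BJ)/def2-SVP in the gas phase. The blind forecast of 66.0 kcal/mol for the barrier in electronic energy above the minimum at the reactant end of the path at ωB97M-V/def2-TZVP//B3LYP-D3(BJ)/def2-SVP in the gas phase lies 21.7 kcal/mol under the calculated value.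

The geometry of the saddle point comes next. The optimised structure has a C9-H1 distance of 1.27 Å at the transition state, and the path ends at a C9-H1 distance of 1.12 Å at the product end of the path. The blind forecast of 1.36 Å for C9-H1 at the transition state is 0.09 Å longer than the calculated value and counts as a hit. On the side of C1, the path starts from a C1-H1 distance of 1.10 Å at the reactant end of the path and reaches a C1-H1 distance of 1.51 Å at the transition state. The forecast of 1.42 Å for C1-H1 is 0.09 Å shorter than the calculated value and counts as a hit. Set side by side, C9-H1 at the transition state, 1.27 Å, is shorter than C1-H1, 1.51 Å. The amide bond starts from an N2-C9 distance of 1.37 Å at the reactant end of the path and reaches an N2-C9 distance of 1.77 Å at the transition state.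

Lengths give one view of the saddle point, and electronic measures give another. Charges are IAO charges and bond orders are Wiberg bond orders in the IAO basis, at B3LYP-D3(BJ)/def2-SVP. The computed structure carries a bond order of 0.55 for C9-H1 at the transition state, a bond order of 0.29 for C1-H1 and a bond order of 0.55 for N2-C9. The new double bond appears as a bond order of 1.20 for C1-N2. Of the two bonds being broken, the bond order of N2-C9 at the transition state, 0.55, is larger than that of C1-H1, 0.29. Over the course of the path, along the path C1-H1 and N2-C9 change together.

The charges can be read atom by atom, each beside its value in the reactant. The methylene carbon goes from C1 with a charge of -0.12 e at the reactant end of the path to C1 with a charge of 0.10 e at the transition state. The nitrogen goes from N2 with a charge of -0.17 e at the reactant end of the path to N2 with a charge of -0.35 e at the transition state. The formyl carbon goes from C9 with a charge of 0.29 e at the reactant end of the path to C9 with a charge of 0.19 e at the transition state. The migrating atom goes from H1 with a charge of 0.13 e at the reactant end of the path to H1 with a charge of 0.10 e at the transition state.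

There remains the question of where the saddle point stands along the path. C9-H1 stands at 60% of its change in bond order; C1-H1 stands at 69% of its change in bond order; N2-C9 stands at 56% of its change in bond order. On average the three forming and breaking bonds stand at 62% of their change in bond order, and the calculation assigns a synchronicity of 0.94 at the transition state. The blind forecast that the transition state would be late holds: the saddle point is late.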